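`c12C[C@H]([C:3](=[O:1])[NH:6][c:2]3[cH:4]cccc3C(F)(F)F)N(c2cccc1)C(=O)OC(C)(C)C`

The same atoms stay bonded to one another on both sides of this step, and the same groups stay in place. A five-membered ring fused to a benzene ring holds a tert-butyl carbamate on its nitrogen, and the ring carbon next to that nitrogen carries the carbonyl carbon C3, which bears O1. The structure is `c12C[C@H]([C:3](=[O:1])[NH:6][c:2]3[cH:4]cccc3C(F)(F)F)N(c2cccc1)C(=O)OC(C)(C)C`. The moving part is the bond C3-N6, which joins that carbonyl carbon to the nitrogen N6, bearing H6 and an aryl ring attached through C2, with a trifluoromethyl group on the ring carbon next to C2. The motion is a rotation around the carbon-nitrogen bond of an N-aryl amide. All figures below belong to one calculation. OrbMol v2 (a neural network potential) produced coordinates and energies.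

Given the kind of step, the drawing and a short note on the start, and no number, the forecaster treated C3-N6 as an amide bond with partial double character, whose turning breaks the overlap between the nitrogen lone pair and the carbonyl. The start was read as the usual arrangement, with C2 syn to O1 and H6 pointing away from O1, probably held by a weak contact to the carbamate carbonyl that deepened the starting minimum. An aryl group on nitrogen was judged to lower such barriers by competing for the lone pair, but the ortho trifluoromethyl group was thought to weaken that competition by twisting the ring out of the amide plane, while its electron withdrawal made the nitrogen a poorer donor. At the saddle point the forecaster pictured nitrogen pyramidalizing, the lone pair leaving the carbonyl system, the contact being lost, and the aryl group passing the crowded ring carbon on C3, with the small H6 easing the passage. For the gas phase, the barrier was placed somewhat below that of a simple alkyl amide and raised a little by the lost contact. The axis was expected to lengthen to near a single bond.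

OrbMol v2 was fitted to ωB97M-V with def2-TZVPD. The energies come first. Barriers count from the starting form, in gas-phase electronic energy. The step passes over a saddle point 13.6 kcal/mol above the start. The path was followed from one starting conformer. The guess for the barrier, 17.5 kcal/mol, turned out 3.9 kcal/mol too high. The same summit leaves 12.6 kcal/mol for the reverse step. The second minimum sits 1.0 kcal/mol above the first.

The geometry follows. C2 and H6 trade places: C2 is on the side of O1 in the first minimum, H6 in the second minimum. Torsions about the axis trace the turn. In the first minimum the torsion O1-C3-N6-H6 is about 180°, at the saddle point 74°, in the second minimum about 5°. The dihedral angle O1-C3-N6-C2 reads -61° in the transition structure, against about 5° in the first minimum and about -170° in the second minimum. At the transition state C2 and H6 straddle the carbonyl plane and lean toward O1. At the saddle point C3-N6 is 1.44 Å; it is 1.37 Å in the first minimum and 1.37 Å in the second minimum. For the axis at the transition state the guess, 1.44 Å, equals what was computed. The atoms bonded to the axis respond in step with it. The angle sum at N6 moves from 360° through about 345° in the transition structure to 360°. C3-O1 moves from 1.21 Å in the first minimum to 1.19 Å at the transition state and to 1.21 Å in the second minimum. N6-C2 turns as well on the way, and the tilt about N6-C2, counted from flat, reads about 30° in the transition state, against about 35° in the first minimum and about 55° in the second minimum. Only one of the two ways over the top was computed.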